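`CO/[CH:2]=[CH:4]/[CH:7]=[CH2:3].C=C[CH:8]=[O:1]`

Six atoms make up the ring in which the bonds change: C2, C4, C7 and C3 from the diene, C8 and O1 from the aldehyde, meeting on the endo approach. The diene is `CO/[CH:2]=[CH:4]/[CH:7]=[CH2:3]`, an open chain of four carbons in the order C2, C4, C7, C3, with one double bond at each end of the chain. C2 carries a methoxy group and one hydrogen, C4 and C7 carry one hydrogen each, and C3 is an unsubstituted methylene end. The aldehyde is `C=C[CH:8]=[O:1]`: C8 is its carbonyl carbon, O1 its carbonyl oxygen, and a vinyl group stands on C8 beside the aldehyde hydrogen. Each partner therefore brings one group directly on a reacting atom, the methoxy group on C2 and the vinyl group on C8.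

Two bonds form in this step: C3-C8 joins the methylene end of the diene to the carbonyl carbon, and C2-O1 joins the methoxy-bearing carbon to the carbonyl oxygen. In the same step C3-C7 and C4-C2 each drop to a single bond, C7-C4 rises to a double bond, and C8-O1 drops to a single bond.

The product is `C=C[C@@H:8]1[CH2:3][CH:7]=[CH:4][C@H:2](OC)[O:1]1`, a six-membered ring with one oxygen atom in it. Read around the ring, the atoms run O1, C2, C4, C7, C3, C8, and the ring's sole double bond stands between the two middle carbons of the former diene. The methoxy group stays on C2, which now bears two oxygens, the ring oxygen and that of the methoxy group. The vinyl group stays on C8, outside the ring, with its own double bond intact. C3 is now a ring methylene between C7 and C8. C2 and C8 are both stereocentres, each with its configuration specified in the drawn product.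

This reaction's class has a card, which rests on 33 reactions of our own computing; each is, as drawn, a hetero-Diels-Alder reaction of a diene with a heterodienophile, and has a path that joins its two ends; all of them are computed here along the path that takes the endo approach, and pair butadiene or a 1-substituted open-chain diene with an aliphatic aldehyde. Energies are electronic energies at ωB97M-V/def2-TZVP//B3LYP-D3(BJ)/def2-SVP in the gas phase; a barrier counts from the separated molecules. On the card the middle eight tenths of the barriers run from 22.6 kcal/mol to 29.4 kcal/mol, around a median of 26.2 kcal/mol. How far such an estimate carries, the members show: left out in turn and given the median of the others, they are missed by 2.4 kcal/mol on the mean; for 55% of them the estimate lies within two kcal/mol. Left out in its turn, this reaction is given 26.4 kcal/mol. The barrier from the calculation itself is 20.8 kcal/mol. This barrier lies under the lower end of the span in which eight of ten of the card's barriers lie. The estimate came out 5.6 kcal/mol too high, a miss larger than the card's mean error of 2.4 kcal/mol. At the saddle point, C3-C8 measures 1.99 Å to 2.15 Å in eight of ten of the card's reactions, 2.06 Å by the card's estimate and 2.01 Å in the calculation; C2-O1 measures 1.87 Å to 2.05 Å in eight of ten of the card's reactions, 1.97 Å by the card's estimate and 2.08 Å in the calculation. Judged by how far the bond changes have come, the transition state is early.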